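`C[CH:4](C)[S:6][S@@:2](c1ccc(Br)cc1)=[O:8]`

Look at the group on S2, as that is the one thing you change here: it is 4-bromophenyl in `CC(C)S[S@](=O)c1ccc(Br)cc1` and 2-chlorophenyl in `CC(C)S[S@](=O)c1ccccc1Cl`. Nothing else differs between the two molecules.

What happens to them? Take the 4-bromophenyl member as drawn: `C[CH:4](C)[S:6][S@@:2](c1ccc(Br)cc1)=[O:8]>>C[C:4](C)=[S:6].Brc1ccc([S:2][OH:8])cc1`. Follow H4 as it leaves C4 and arrives on O8. You can read three drawn changes from this: H4-O8 forms, H4-C4 breaks and S6-S2 breaks. C4-S6 rises to a double bond, and S2-O8 drops to a single bond. At the transition state, the reacting atoms form a ring of five atoms.

Where does the varied group sit relative to all this? Directly on S2, an atom that loses a bond in this step. That leaves you with two questions. What does the swap do to the barrier? And what do the two transition states look like?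

Take the barrier now. Energies need a convention: energies are given in electronic energy at ωB97M-V/def2-TZVP//B3LYP-D3(BJ)/def2-SVP in the gas phase and a barrier is counted from the reactant at its lowest located minimum, unless something else is named. In the calculation, going from the 2-chlorophenyl member to the 4-bromophenyl member raises the barrier in electronic energy above the reactant at its lowest located minimum at ωB97M-V/def2-TZVP//B3LYP-D3(BJ)/def2-SVP in the gas phase by 1.7 kcal/mol, from 28.3 kcal/mol to 30.0 kcal/mol.

Now look inside each transition state. For the language of bond change, the bond orders are of Wiberg's kind, in the IAO basis and the charges are IAO charges, at B3LYP-D3(BJ)/def2-SVP. The group stands on S2, and S2 is an end of S6-S2. The bond to ask about next is therefore S6-S2, and then the two bonds that carry H4. How far has each come? In the optimised structures, H4-O8, H4-C4 and S6-S2 are about equally far along at the transition state of the 4-bromophenyl member. And in the other member? Here, at the transition state of the 2-chlorophenyl member, H4-O8, H4-C4 and S6-S2 are about equally far along.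

Where does the saddle point stand along the path? The answer is short: the transition state is central in both members. What about the charges on the reacting atoms, and how evenly the bonds change? You can take these together with the progress of the bonds: the two members are about the same in the mean share of their change in bond order that the three forming and breaking bonds have made, the charge on H4, the charge on C4, the charge on S6, the charge on S2, the charge on O8 and the synchronicity, all at the transition state.

Where does the step end? The 4-bromophenyl member gives `CC(C)=S` and `OSc1ccc(Br)cc1`, and the 2-chlorophenyl member gives `CC(C)=S` and `OSc1ccccc1Cl`. Compare the two ends of the step: the reaction energy in electronic energy between the separate, relaxed molecules of the two sides at ωB97M-V/def2-TZVP//B3LYP-D3(BJ)/def2-SVP in the gas phase for the 2-chlorophenyl member, 14.9 kcal/mol, is lower than that for the 4-bromophenyl member, 16.6 kcal/mol.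

Last, take the barriers from the method that gave the geometries: the barrier in electronic energy above the reactant at its lowest located minimum at B3LYP-D3(BJ)/def2-SVP in the gas phase for the 2-chlorophenyl member, 16.4 kcal/mol, and that for the 4-bromophenyl member, 17.2 kcal/mol, are about the same.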